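Groups first, as drawn in `C[C:4]#[N+:6][C-:5](c1cccnc1)[CH:7]=[CH2:3]>>C[C:4]1=[N:6][C:5](c2cccnc2)=[CH:7][CH2:3]1`. The reactant is a C-vinyl nitrile ylide. C4, the nitrile carbon, carries a methyl group and is triply bonded to N6, which has the formal plus charge. N6 is singly bonded to C5, the carbanion carbon, which has the formal minus charge. C5 carries two groups: a pyridyl ring and a vinyl group. The vinyl group is attached through C7, and its terminal methylene carbon is C3. Note to self: the open chain runs C4, N6, C5, C7, C3, with the methyl-bearing C4 at one end and the methylene carbon C3 at the other. The step joins those two ends: C4-C3 forms. In the same step C7-C3 drops to a single bond and C5-C7 rises to a double bond, while C4-N6, drawn triple in the ylide, is drawn double in the product. The formal charges on N6 and C5 are gone, and C3 is now a ring methylene group. The product is neutral, and its new ring has five members.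

We have computed 42 reactions of this reaction's class ourselves and counted them into a card (the numbers of one class's reactions, counted together); as drawn, each of them is a 1,5-electrocyclisation of a C-vinyl nitrile ylide; they all start from a C-vinyl nitrile ylide with methyl on the nitrile carbon and a second group on the carbanion carbon. A barrier counts from the minimum at the reactant end of the path; all energies are electronic, at ωB97M-V/def2-TZVP//B3LYP-D3(BJ)/def2-SVP in the gas phase. The card's median barrier is 8.9 kcal/mol, and eight of ten of its barriers lie between 7.8 kcal/mol and 9.3 kcal/mol. How far the median of the others carries as an estimate, the members show: left out in turn and given it, they are missed by 0.4 kcal/mol on the mean; for 98% of them it lies within two kcal/mol. The estimate for this reaction is 8.9 kcal/mol: the median of the members beside it. The calculation on this reaction itself puts the barrier at 8.7 kcal/mol. This reaction's barrier falls inside the span of eight of ten of the card's barriers. 0.2 kcal/mol too high: so the estimate came out, a miss smaller than the card's mean error of 0.4 kcal/mol. At the saddle point, C4-C3 measures 2.41 Å to 2.47 Å in eight of ten of the card's reactions, 2.43 Å by the card's estimate and 2.42 Å in the calculation.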